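The forecaster's first thought was that the two partners should join in a single cycloaddition step. To keep the names straight for later: partner A is `[N-:3]=[N+:4]=[N:9]c1ccc(Cl)cc1`, which bears N3, N4 and N9, and partner B is `[CH2:1]=[CH:2]COC`, which bears C1 and C2. Reading off the drawings, partner A is a chain of three nitrogens hanging on a benzene ring through N9, with a chlorine at the opposite ring position. Partner B is a terminal alkene, where C1 is the methylene end and C2 carries the methoxymethyl group. In the product, `COC[C@H:2]1[CH2:1][N:9](c2ccc(Cl)cc2)[N:4]=[N:3]1`, N9-C1 forms and N3-C2 forms, so a five-membered ring with three nitrogens and two carbons closes.

Now the forecast, in short. The forecaster pictured the three-nitrogen chain bending and the alkene carbons pyramidalising on the way to the ring. The forecaster mistook N9 for the electrophilic end of partner A, which in an azide is the terminal nitrogen, N3, and judged C1 to be the open, unsubstituted carbon of partner B. It reasoned that the bond between N9 and C1 should therefore be the shorter one at the saddle point. The bond from N3 to the substituted C2 was expected to be the longer of the pair. The forecaster thought the chlorine would help the bond at N9 only slightly through the ring. On the energy side, the forecaster argued that neither partner is strongly activated, so that the climb from the complex should be that of an ordinary neutral cycloaddition. The forecaster assumed a strongly exothermic ring closure. It reasoned that, with both new bonds still long, the saddle point should lie early on the path.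

On to the calculation, geometry before energy. The located saddle point has the reacting atoms in a ring of five and vibrates with a single imaginary frequency of 345i cm-1. For the bond at the methylene end, the optimised structure has N9-C1 at 2.18 Å at the transition state, against N9-C1 at 1.46 Å at the product end of the path. About this distance, the blind forecast of 2.12 Å for N9-C1 at the transition state came out 0.06 Å too short, which counts as a hit. The other new bond, the one to the carbon bearing the methoxymethyl group, comes out as N3-C2 at 2.15 Å, and it ends as N3-C2 at 1.48 Å at the product end of the path. The blind forecast of 2.30 Å for N3-C2 at the transition state came out 0.15 Å too long, which counts as a hit.

A note on definitions before going further: by bond order is meant the Wiberg bond order in the IAO basis, by charge the IAO charge, at B3LYP-D3(BJ)/def2-SVP. In the bond orders, the bond order of N9-C1 at the transition state, 0.31, and that of N3-C2, 0.35, are about the same. The bonds already present respond as well: I find an N9-N4 bond order of 1.40 at the transition state, an N3-N4 bond order of 2.09 and a C1-C2 bond order of 1.57. For the motion across the saddle, N9-C1 makes up 39% of the stretching of the two forming bonds in the imaginary mode, and N3-C2 makes up 61% of the stretching of the two forming bonds in the imaginary mode. Electron flow between the molecules is worth writing down too: partner A has taken up 0.07 e of charge at the transition state. On the single atoms, N9 carries -0.25 e on N9 at the reactant end of the path and -0.17 e on N9 at the transition state. For C1 the corresponding values are -0.28 e on C1 at the reactant end of the path and -0.23 e on C1 at the transition state. As to the course of the path, along the path the bonds change in one stage.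

How far along is the saddle point? In terms of progress, the two forming bonds have made 33% of their change in bond order on average at the transition state. With regard to its position, the blind forecast that the transition state would be early holds: this is an early transition state.

Last, the energies, with the convention noted once: the level is ωB97M-V/def2-TZVP//B3LYP-D3(BJ)/def2-SVP in the gas phase and the energies are given in electronic energy, unless something else is named; a barrier is counted from the complex of the two partners. The ring closure comes with a reaction energy of -29.7 kcal/mol in electronic energy between the minima at the two ends of the path at ωB97M-V/def2-TZVP//B3LYP-D3(BJ)/def2-SVP in the gas phase. The climb to the saddle point is a barrier of 22.1 kcal/mol in electronic energy above the complex of the two partners at ωB97M-V/def2-TZVP//B3LYP-D3(BJ)/def2-SVP in the gas phase. For that height, the blind forecast of 21.0 kcal/mol for the barrier in electronic energy above the complex of the two partners at ωB97M-V/def2-TZVP//B3LYP-D3(BJ)/def2-SVP in the gas phase came out 1.1 kcal/mol too low, which counts as a hit.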